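What would you think first on seeing these two molecules side by side? The forecaster thought of a dipole with three atoms inserting into a plain alkane bond to hydrogen. Here are the drawn structures: `N[C-:6](N)[NH+:5]=[CH2:1]` and `C[CH2:3]C`, giving the single product `C[CH:3](C)[CH2:1][NH:5][CH:6](N)N`. Read them with me. In the first reactant C1 is a methylene end double-bonded to N5, N5 bears the formal positive charge, and C6 bears the formal negative charge and two amino groups. In propane, H3 sits on the middle carbon C3. In the product C3-C1 is a new bond, C6-H3 is a new bond, and C3-H3 is lost. The reacting atoms C1, N5, C6, H3 and C3 make a ring of five at the saddle point.

How high did the forecaster put the barrier? The forecaster reasoned that C6 would be a weak acceptor for hydrogen, since it was thought to carry negative charge beside two amino groups. It reasoned that C3 would have nothing nucleophilic to offer C1. The forecaster concluded that both new bonds should be poorly matched, and that propane would have to be distorted before any stabilisation appeared. A high barrier was expected, although the product should be the more stable side.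

And the look of the transition state? The forecaster pictured it as central, with the new bond from C6 to H3 expected to be partly made. It reasoned that the carbon-carbon bond should be long there, because the forecaster thought its making would come behind the shift of the hydrogen.

Now to the calculation, geometry first. At the saddle point it gives C6-H3 at 1.27 Å and C3-C1 at 2.75 Å and C3-H3 at 1.54 Å at the transition state. Before we speak of bond orders, a word on terms: by bond order is meant the Wiberg bond order in the IAO basis, by charge the IAO charge, at B3LYP-D3(BJ)/def2-SVP on the data set's geometries. The calculation gives a bond order of 0.57 for C6-H3 at the transition state, a bond order of 0.34 for C3-C1 and a bond order of 0.37 for C3-H3. How far has each bond come? On the two new bonds: C6-H3 has made 63% of its change in bond order, and C3-C1 has made 35% of its change in bond order. On the breaking bond: C3-H3 has made 61% of its change in bond order. On these two new bonds: C6-H3 is further along than C3-C1 at the transition state. Over all three, the three forming and breaking bonds have made 53% of their change in bond order on average at the transition state, and the calculation gives a synchronicity of 0.83 at the transition state. The bond between C6 and N5 is drawn single on both sides, and the calculation gives a bond order of 1.04 for C6-N5 at the transition state. Where does the charge sit? The calculation gives 0.17 e on C6, 0.12 e on H3 and -0.26 e on C3.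

Now you need energies, and with them a convention: barriers are counted from the separate reactants, each as the data set optimised it on its own; unless something else is named they are given in electronic energy, in the gas phase, at B3LYP-D3/TZVP. The saddle point and the energies, at B3LYP-D3/TZVP, come from the RGD1 data set, which assigned the saddle point to this reaction with a trained classifier and reports no path followed from it at a DFT level; ours, on the data set's geometries, are the bond orders and charges, at B3LYP-D3(BJ)/def2-SVP. For the climb the calculation gives a barrier in electronic energy at B3LYP-D3/TZVP in the gas phase (above the separate reactants, each as the data set optimised it on its own) that comes to 35.5 kcal/mol. For the two sides it gives a reaction energy in electronic energy at B3LYP-D3/TZVP in the gas phase (between the molecules of the two sides, each as the data set optimised it on its own) that comes to -46.5 kcal/mol. For the way back it gives a reverse barrier of 82.0 kcal/mol in electronic energy at B3LYP-D3/TZVP in the gas phase (above the product as the data set optimised it on its own).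

Let us go through the items one at a time. On the barrier: the blind forecast of 38.0 kcal/mol for the barrier in electronic energy at B3LYP-D3/TZVP in the gas phase (above the separate reactants, each as the data set optimised it on its own) lies 2.5 kcal/mol over the calculated value. On the character of the transition state: the blind forecast that the transition state would be central holds: this is a central transition state. On the new bond to hydrogen: the blind forecast of 1.45 Å for C6-H3 at the transition state is 0.18 Å longer than the calculated value. On the new carbon-carbon bond: the forecast of 2.25 Å for C3-C1 is 0.50 Å shorter than the calculated value.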